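`C[C@:5](Oc1ccccc1)([CH2:3][CH:8]=[CH2:1])[CH:2]=[CH2:4]`

What has to be known before any energy means anything? Start with who sits on the reacting atoms. C5 carries four groups: a methyl group, a phenoxy group, a vinyl arm made of C2 and C4, and an allyl arm that runs through C3 and C8 to C1. C1 and C4 are methylene ends, and C3 is the methylene attached to C5. The reaction as drawn is `C[C@:5](Oc1ccccc1)([CH2:3][CH:8]=[CH2:1])[CH:2]=[CH2:4]>>C/[C:5](Oc1ccccc1)=[CH:2]/[CH2:4][CH2:1][CH:8]=[CH2:3]`.

The step drawn here, read from left to right, is a Cope rearrangement.

Which bonds have to change? C1-C4 forms and C3-C5 breaks. In the allyl arm, C8-C3 rises to a double bond and C1-C8 drops to a single bond. In the vinyl arm, C5-C2 rises to a double bond and C2-C4 drops to a single bond. The methyl and phenoxy groups stay on C5 in the product.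

Where do the structures come from? The saddle point and the minima on both sides were optimised at B3LYP-D3(BJ)/def2-SVP, and every other level is a single point on those geometries. At the saddle point the six reacting atoms form a ring, and its shape is a boat. How high is the barrier at the geometry's own level, and what does each other level give?

One convention comes first: what follows is electronic energy at B3LYP-D3(BJ)/def2-SVP in the gas phase, with each barrier counted from the reactant at its lowest located minimum, wherever nothing else is named. The geometry's own level gives a barrier of 36.1 kcal/mol at B3LYP-D3(BJ)/def2-SVP in the gas phase, in electronic energy, above the reactant at its lowest located minimum.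

What does a different basis set give on these geometries? That single point returns a barrier of 36.1 kcal/mol at B3LYP-D3(BJ)/6-31G(d)//B3LYP-D3(BJ)/def2-SVP in the gas phase, in electronic energy, above the reactant at its lowest located minimum. And a different functional with the original basis set? This calculation yields a barrier of 38.9 kcal/mol at PBE0-D3(BJ)/def2-SVP//B3LYP-D3(BJ)/def2-SVP in the gas phase, in electronic energy, above the reactant at its lowest located minimum. Two levels remain, each with its own functional and its own basis set. One of them brings a barrier of 44.5 kcal/mol at ωB97M-V/def2-TZVP//B3LYP-D3(BJ)/def2-SVP in the gas phase, in electronic energy, above the reactant at its lowest located minimum. The other brings a barrier of 44.4 kcal/mol at ωB97X-D/6-311+G(d,p)//B3LYP-D3(BJ)/def2-SVP in the gas phase, in electronic energy, above the reactant at its lowest located minimum.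

A barrier leaves open where the product lies against the reactant, so what do the same levels say on that? The geometry's own level delivers a -6.5 kcal/mol reaction energy at B3LYP-D3(BJ)/def2-SVP in the gas phase, in electronic energy, between the reactant and the product, each at its lowest located minimum. Next stand a -6.6 kcal/mol reaction energy at B3LYP-D3(BJ)/6-31G(d)//B3LYP-D3(BJ)/def2-SVP in the gas phase, in electronic energy, between the reactant and the product, each at its lowest located minimum and a -7.2 kcal/mol reaction energy at PBE0-D3(BJ)/def2-SVP//B3LYP-D3(BJ)/def2-SVP in the gas phase, in electronic energy, between the reactant and the product, each at its lowest located minimum. The remaining single points give a -4.9 kcal/mol reaction energy at ωB97M-V/def2-TZVP//B3LYP-D3(BJ)/def2-SVP in the gas phase, in electronic energy, between the reactant and the product, each at its lowest located minimum and a -5.9 kcal/mol reaction energy at ωB97X-D/6-311+G(d,p)//B3LYP-D3(BJ)/def2-SVP in the gas phase, in electronic energy, between the reactant and the product, each at its lowest located minimum.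

What separates each barrier from the one at the geometry's own level? Taking the levels in the same order, going from B3LYP-D3(BJ)/def2-SVP to B3LYP-D3(BJ)/6-31G(d)//B3LYP-D3(BJ)/def2-SVP, in electronic energy in the gas phase, moves the barrier, counted from the reactant at its lowest located minimum, by 0.0 kcal/mol: the two values count as about the same. For the second single point, going from B3LYP-D3(BJ)/def2-SVP to PBE0-D3(BJ)/def2-SVP//B3LYP-D3(BJ)/def2-SVP, in electronic energy in the gas phase, raises the barrier, counted from the reactant at its lowest located minimum, by 2.8 kcal/mol. For the third, going from B3LYP-D3(BJ)/def2-SVP to ωB97M-V/def2-TZVP//B3LYP-D3(BJ)/def2-SVP, in electronic energy in the gas phase, raises the barrier, counted from the reactant at its lowest located minimum, by 8.4 kcal/mol. Finally, going from B3LYP-D3(BJ)/def2-SVP to ωB97X-D/6-311+G(d,p)//B3LYP-D3(BJ)/def2-SVP, in electronic energy in the gas phase, raises the barrier, counted from the reactant at its lowest located minimum, by 8.3 kcal/mol.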